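Methyl member: `CC/[CH:9]=[N+:2](/C)[O-:7].C[CH:4]=[CH2:1]>>CC[C@@H:9]1[N:2](C)[O:7][C@@H:4](C)[CH2:1]1`

Trifluoroacetyl member: `CC/[CH:9]=[N+:2](/C)[O-:7].O=C(C(F)(F)F)[CH:4]=[CH2:1]>>CC[C@H:9]1[N:2](C)[O:7][C@H:4](C(=O)C(F)(F)F)[CH2:1]1`

One class holds both reactions shown: taken from left to right as drawn, either one is a 1,3-dipolar cycloaddition of a nitrone to an alkene.

The methyl member and the trifluoroacetyl member start from one and the same nitrone on the left-hand side: C9 carries an ethyl group and a hydrogen and is double-bonded to N2, which carries a methyl group and O7, with the positive charge on N2 and the negative charge on O7. The other molecule on that side, in each case, is an alkene with a terminal methylene carbon, C1, double-bonded to C4. On the right-hand side each member has one molecule, a five-membered ring running C9, N2, O7, C4, C1 and back to C9, with the formal charges gone. Two bonds form in both members, C9-C1 and O7-C4. C9-N2 drops to a single bond, and C1-C4 drops to a single bond. The one group changed is the group on C4: a methyl group in the methyl member, and in the trifluoroacetyl member a trifluoroacetyl group, joined to C4 through its carbonyl carbon, which bears the trifluoromethyl group. On the left-hand side this group sits directly on an alkene carbon whose bonds change; on the right-hand side it sits on that same atom, C4, now a ring carbon bonded to O7 and C1.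

For both members the reaction energy is taken between the separate, relaxed molecules of the two sides, right-hand side less left-hand side; two reaction energies within 1.0 kcal/mol of each other are too close to call; otherwise the more negative one is named as the lower; gas phase and electronic energy are common to the four reaction energies; the structures of reactants and products were optimised once, at B3LYP-D3(BJ)/def2-SVP, and both levels use them. The methyl member's reaction energy at B3LYP/def2-SVP amounts to -24.8 kcal/mol, the trifluoroacetyl member's to -20.0 kcal/mol: a difference of 4.8 kcal/mol, and the methyl member lies lower. At B3LYP-D3(BJ)/def2-SVP, -30.6 kcal/mol is computed as the reaction energy of the methyl member, -27.8 kcal/mol as that of the trifluoroacetyl member; the difference comes to 2.8 kcal/mol, and the lower value belongs to the methyl member. The trifluoroacetyl member's reaction energy less the methyl member's equals the energy of an exchange on paper, in which the trifluoroacetyl member's reaction runs forwards and the methyl member's backwards. Putting B3LYP-D3(BJ)/def2-SVP in place of B3LYP/def2-SVP shifts the methyl member's reaction energy by -5.8 kcal/mol and the trifluoroacetyl member's by -7.8 kcal/mol; the difference between the two changes by 2.0 kcal/mol, from +4.8 kcal/mol to +2.8 kcal/mol. Within the class (542 counted pairs from 654 reactions), by size, reaction energies shift by 7.2 kcal/mol in the median and differences change by 0.6 kcal/mol; eight in ten differences change by no more than 1.2 kcal/mol; a lower member can be named at B3LYP/def2-SVP in 382 pairs: at B3LYP-D3(BJ)/def2-SVP the same member is lower in 344, the other in 2, and the call is too close in 36; this pair was itself counted for the class. Given a further pair from this class, carry the difference at B3LYP/def2-SVP over unchanged; eight times out of ten the difference at B3LYP-D3(BJ)/def2-SVP lies within 1.2 kcal/mol of that; of the 382 ranked pairs the ranking survives in 344; single reaction energies are shifted at least twice as much, 7.2 kcal/mol against 0.6 kcal/mol in the median; what is measured is the change of level, not the error of either level. This pair's own difference changes by 2.0 kcal/mol between the two settings, outside the rule's 1.2 kcal/mol; the ranking is the same both times: the methyl member lies lower at B3LYP/def2-SVP and at B3LYP-D3(BJ)/def2-SVP.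

How often such an estimate holds was counted on some computed cases of the class; for further cases it may hold less often.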